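`CC(N)([CH:8](C)[OH:6])[CH:2]=[O:5]`

Let us list the bonds. C8-H8 breaks and O6-H6 breaks; C2-H8 forms and O5-H6 forms. Here is the whole step on the board: `CC(N)([CH:8](C)[OH:6])[CH:2]=[O:5]>>CC(N)([C:8](C)=[O:6])[CH2:2][OH:5]`.

In the reactant `C[CH:8]([OH:6])C(C)(N)[CH:2]=[O:5]`, C8 is a carbinol carbon. It carries a methyl group, the hydrogen H8 and the hydroxyl oxygen O6, which holds H6. C2 is the aldehyde carbon, doubly bonded to O5. Between C8 and C2 stands one quaternary carbon, which bears a methyl group and an amino group. In the product `C[C:8](=[O:6])C(C)(N)[CH2:2][OH:5]`, the roles are exchanged. C8-O6 rises to a double bond, and C2-O5 drops to a single bond. An alcohol next to an aldehyde gives a ketone next to a primary alcohol, all within one molecule.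

We count the ring that the reacting atoms draw: C8, H8, C2, O5, H6, O6, and back to C8. That makes six atoms, two of them hydrogens that change partners. H8 goes from carbon to carbon, H6 from oxygen to oxygen.

What do we want to know? Where does each hydrogen sit between its two partners at the saddle point? Are the two transfers equally far along there, or does one of them carry the change?

We take the distances first. The calculation gives a saddle point with C8-H8 at 1.58 Å and O6-H6 at 1.06 Å and C2-H8 at 1.36 Å and O5-H6 at 1.48 Å at the transition state.

A distance alone does not tell us what share of its change a bond has made, and for that we turn to bond orders; by bond order is meant the Wiberg bond order in the IAO basis, by charge the IAO charge, at B3LYP-D3(BJ)/def2-SVP on the data set's geometries. For the hydrogen between the carbons, the calculation gives that C8-H8 stands at 64% of its change in bond order at the transition state, and C2-H8 stands at 55% of its change in bond order. For the hydrogen between the oxygens, O6-H6 stands at 27% of its change in bond order, and O5-H6 stands at 26% of its change in bond order. Comparing the two breaking bonds, C8-H8 is further along than O6-H6 at the transition state. Comparing the two forming bonds, at the transition state, C2-H8 is further along than O5-H6. On the oxygen side alone, at the transition state, O6-H6 and O5-H6 are about equally far along.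

What kind of hydrogen is H8 while it sits between C8 and C2? The calculation gives H8 with a charge of 0.03 e at the transition state, next to H6 with a charge of 0.33 e.

And the two carbon-oxygen bonds that exchange their roles? The calculation gives C2-O5 with a bond order of 1.38 and C8-O6 with a bond order of 1.28.

Which side does the saddle point look like? Over the whole ring, the four forming and breaking bonds have made 43% of their change in bond order on average, and this is a central transition state.

Now the energies, and with them a word on the convention: barriers are counted from the reactant as the data set optimised it on its own; unless something else is named they are given in electronic energy, in the gas phase, at B3LYP-D3/TZVP. The saddle point and the energies, at B3LYP-D3/TZVP, come from the RGD1 data set, which assigned the saddle point to this reaction with a trained classifier and reports no path followed from it at a DFT level; ours, on the data set's geometries, are the bond orders and charges, at B3LYP-D3(BJ)/def2-SVP. The data set lists this step in the opposite direction: the side told here as the reactant is the one that it lists as the product, and the barrier told here is counted from the data set's own energies of the saddle point and of that side.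

How high is the climb for moving two hydrogens around this six-membered ring? The calculation gives a barrier in electronic energy at B3LYP-D3/TZVP in the gas phase (above the reactant as the data set optimised it on its own) that comes to 53.4 kcal/mol.

How do the hydroxy aldehyde and the hydroxy ketone compare? The calculation gives a reaction energy of -3.9 kcal/mol in electronic energy at B3LYP-D3/TZVP in the gas phase (between the molecules of the two sides, each as the data set optimised it on its own).

For the way back, the calculation gives a 57.3 kcal/mol reverse barrier in electronic energy at B3LYP-D3/TZVP in the gas phase (above the product as the data set optimised it on its own).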